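In `O=[N+]([O-])c1cccc(-[n:3]2[n:9][n:2][c:7](-c3ccccc3)[n:5]2)c1>>O=[N+]([O-])c1cccc([N-:3][N+:5]#[C:7]c2ccccc2)c1.[N:9]#[N:2]` the bonds to be broken are C7-N2 and N3-N9, and the bonds to be made into triple bonds are C7-N5 and N9-N2, both of which already stand in the ring. The step drawn here, read from left to right, is a loss of dinitrogen from a 2,5-disubstituted tetrazole to a nitrile imine.

What does the starting molecule hold? Its five-membered ring runs N3, N9, N2, C7, N5 and back to N3: four nitrogen atoms and one carbon. N3 carries an aryl ring, and that aryl ring bears a nitro group meta to the carbon bonded to N3. C7 carries a phenyl group. N9, N2 and N5 carry no substituent.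

Which atoms leave the ring? N9 and N2 are neighbours, with N9 bonded to N3 on one side and N2 bonded to C7 on the other. Breaking N3-N9 and C7-N2 cuts this pair out of the ring. It departs as dinitrogen, a neutral molecule of two atoms, and N9-N2 is its triple bond.

What remains of the ring? N3, N5 and C7 stay behind as an open chain, with N5 in the middle. C7-N5 is drawn as a triple bond, and C7 holds N5 and the phenyl group. N5 bears a formal positive charge. N3 bears a formal negative charge and has two neighbours, N5 and the carbon of its aryl ring.

Does anything else take part? The left side holds one molecule and the right side two. The aryl ring, the nitro group and the phenyl group stand unchanged on both sides.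

Counted from the reactant at its lowest located minimum; in this class one molecule passes through the saddle point; all at B3LYP-D3(BJ)/def2-SVP in the gas phase, the geometries and harmonic frequencies too. The energy that vibrations keep at absolute zero, the zero-point energy, differs between starting point and saddle point: that difference is added. 36.4 kcal/mol in electronic energy, 32.8 kcal/mol with zero-point energy: a correction of -3.6 kcal/mol. Four in five of 197 counted reactions of the class show a correction from -3.9 kcal/mol to -3.6 kcal/mol, median -3.7 kcal/mol. Among these reactions a correction of -3.7 kcal/mol brought the electronic barrier to the one with zero-point energy, within a margin of 0.2 kcal/mol, in at least four cases in five. Here: 32.7 kcal/mol with the median correction, 32.8 kcal/mol by the calculation: 0.1 kcal/mol apart, inside the margin.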